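Which bonds change when this methyl-bearing pyrone meets this alkyne, and what does each reacting atom carry?

Take the labelled drawing and read the groups off it: `C[c:3]1[cH:4][cH:1]c(=O)o[cH:5]1.FC(F)[C:8]#[CH:9]>>C[C:3]1=[CH:4][C@@H:1]2C(=O)O[C@H:5]1[C:8](C(F)F)=[CH:9]2`. The step drawn here, read from left to right, is a Diels-Alder reaction of a 2-pyrone with an alkyne.

The pyrone `C[c:3]1[cH:4][cH:1]c(=O)o[cH:5]1` is a six-membered ring of five carbons and one oxygen. Going round it, you pass C3, C4, C1, the carbonyl carbon, the ring oxygen and C5, and then return to C3. Its reacting ends are C1 and C5. C1 carries one hydrogen and stands next to the carbonyl carbon. C5 also carries one hydrogen, and it stands next to the ring oxygen. The methyl group sits on C3, the neighbour of C5, and C4, between C3 and C1, carries a hydrogen.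

The alkyne `[CH:9]#[C:8]C(F)F` reacts at the two carbons of its triple bond. C9 is the terminal carbon and carries one hydrogen, while C8 carries the difluoromethyl group.

Now pair the labels. C1 meets C9, and the C1-C9 bond forms. C5 meets C8, and the C5-C8 bond forms. These are the two new bonds, and no bond breaks. Take the pyrone with its double bonds drawn at C1-C4 and C3-C5: C1-C4 drops to a single bond, C3-C5 drops to a single bond, and C4-C3 rises to a double bond. In the alkyne part, C9-C8 drops to a double bond.

The product `C[C:3]1=[CH:4][C@H:1]2[CH:9]=[C:8](C(F)F)[C@@H:5]1OC2=O` has a new six-membered ring of C1, C4, C3, C5, C8 and C9, and the carbonyl carbon and ring oxygen now link C1 and C5 as a bridge. C1 now bears its hydrogen, C4, C9 and the carbonyl carbon. C5 now bears its hydrogen, C3, C8 and the ring oxygen.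

In this class two molecules meet at the saddle point; level, geometries and harmonic frequencies: B3LYP-D3(BJ)/def2-SVP; ideal gases, 298.15 K, 1 atm each; barriers count from the separated molecules. A Gibbs free energy of activation adds to the electronic barrier the changes in zero-point energy, thermal enthalpy and, times minus the temperature, entropy. A correction of +13.3 kcal/mol leads from 14.3 kcal/mol in electronic energy to 27.6 kcal/mol in free energy. Two molecules become one unit at the saddle point, so free motion turns into vibration: the entropy term alone comes to +12.9 kcal/mol. Four in five of 157 counted reactions of the class show a correction from +12.4 kcal/mol to +14.8 kcal/mol, median +13.5 kcal/mol; here it lies inside that range. Among these reactions a correction of +13.5 kcal/mol brought the electronic barrier to the one in free energy, within a margin of 1.3 kcal/mol, in at least four cases in five. This reaction's own sum, 27.8 kcal/mol, misses the computed 27.6 kcal/mol by 0.2 kcal/mol: inside the margin.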